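`CCOc1ccc(/[C:6]([N:5]=[N+:2]=[N-:4])=[N:1]\C)cc1`

Notes on this step, for later. C6 carries a para-ethoxyphenyl ring, an azide chain attached through N5, and a double bond to N1, and N1 carries a methyl group; the reaction as drawn is `CCOc1ccc(/[C:6]([N:5]=[N+:2]=[N-:4])=[N:1]\C)cc1>>CCOc1ccc(-[c:6]2[n:5][n:2][n:4][n:1]2C)cc1`. As drawn, from left to right, this step is an azide-tetrazole ring closure.

Left side first: one neutral molecule with a single ring, the benzene ring, and an open chain running from N1 through C6, N5 and N2 to N4. N4 is the end of the azide chain, bonded to N2 alone. N2 carries a formal plus charge and N4 a formal minus charge, on neighbouring atoms. N1 has two partners, the methyl carbon and C6.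

Right side: again one neutral molecule, made of the same atoms, now with a second ring and with no formal charges drawn. The new bond is N1-N4. It closes the chain into a five-membered ring of one carbon and four nitrogens, a tetrazole ring, which stands on the benzene ring through C6. As drawn, nothing leaves and no bond is gone outright; the other changes are changes of bond type. Written with localised bonds, N1-C6 drops to a single bond. C6-N5, a single bond on the left, rises to a double bond, and N5-N2 drops to a single bond. N1 now has three partners, and N4 has two.

One set of geometries, optimised at B3LYP-D3(BJ)/def2-SVP, serves both levels; the comparison is of electronic energies in the gas phase; each reaction energy is taken between the reactant and the product, each at its lowest located minimum. From M06-2X/def2-TZVP to ωB97M-V/def2-TZVP this step's reaction energy goes from -20.9 kcal/mol to -23.6 kcal/mol: a shift of -2.7 kcal/mol. Among the 401 steps counted for this class, the median shift is -2.4 kcal/mol, with eight of ten between -2.9 kcal/mol and -2.2 kcal/mol; among those counted, this step lies inside that span. As to a further step of the class, take 2.4 kcal/mol off its reaction energy at M06-2X/def2-TZVP to estimate the one at ωB97M-V/def2-TZVP, give or take 0.5 kcal/mol, that span's farthest reach from its median; the margin is on the shift between the two levels alone, not on how accurate either level is. Worked on this step, -20.9 kcal/mol less 2.4 kcal/mol makes -23.3 kcal/mol, where ωB97M-V/def2-TZVP gives -23.6 kcal/mol; the difference, 0.3 kcal/mol, is inside the margin.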